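Notes to self on this ring closure. What the forecaster could see: the two structures, the list of bonds that change, the level of theory, the medium and the question asked. What it could not see: any number from the calculation, so no energy, no length and no bond order.

The step as drawn: `CCOc1ccc(/[N:1]=[C:9](\C)[N:7]=[N+:6]=[N-:3])cc1>>CCOc1ccc(-[n:1]2[c:9](C)[n:7][n:6][n:3]2)cc1`. As drawn, from left to right, this step is an azide-tetrazole ring closure.

Reading the left side: a para-ethoxyphenyl ring sits on N1, N1 is double-bonded to C9, and C9 carries a methyl group and N7. From N7 the chain runs on through N6 to N3, a run of three nitrogens with a positive formal charge on N6 and a negative one on N3. The right side carries a five-membered ring of four nitrogens and one carbon, with the aryl group and the methyl group on neighbouring ring atoms. N1-N3 is the one bond that forms, and nothing breaks. The bonds C9-N7, N1-C9 and N6-N3 change their order.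

The forecaster pictured the closure as a single motion that would bring N1 and N3 together. It thought closures of this type should be easy. The forecaster reasoned that the new ring should make the step release energy. It expected the main cost to be bending the linear azide. The forecaster reasoned that the transition state should lie early because the step would release energy and the change of geometry would come before much bonding. The forecaster expected N1-N3 at the transition state to lie beyond a single bond and inside van der Waals contact.

On to the calculation. What follows is electronic energy at PBE0-D3(BJ)/def2-TZVP on geometries from B3LYP-D3(BJ)/def2-SVP in the gas phase wherever nothing else is named, with each barrier counted from the minimum at the reactant end of the path. The path runs in one stage. The climb comes out as a barrier of 14.2 kcal/mol in electronic energy above the minimum at the reactant end of the path at PBE0-D3(BJ)/def2-TZVP//B3LYP-D3(BJ)/def2-SVP in the gas phase. The blind forecast of 18.0 kcal/mol for the barrier in electronic energy above the minimum at the reactant end of the path at PBE0-D3(BJ)/def2-TZVP//B3LYP-D3(BJ)/def2-SVP in the gas phase was 3.8 kcal/mol too high. For the whole step the calculation has a reaction energy of -18.1 kcal/mol in electronic energy between the minima at the two ends of the path at PBE0-D3(BJ)/def2-TZVP//B3LYP-D3(BJ)/def2-SVP in the gas phase.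

Now the bond that closes the ring. The finished ring has N1-N3 measuring 1.36 Å at the product end of the path. The optimised transition state has N1-N3 measuring 2.18 Å at the transition state. The forecast of 2.00 Å for N1-N3 was 0.18 Å too short.

The bond orders are of Wiberg's kind, in the IAO basis and the charges are IAO charges, at B3LYP-D3(BJ)/def2-SVP. Charges come next, atom by atom. The calculation sets -0.32 e on N1 at the reactant end of the path beside -0.24 e on N1 at the transition state. Its partner in the closure shows -0.13 e on N3 at the reactant end of the path beside -0.07 e on N3 at the transition state.

How far have the bonds come at the top of the path? The structure there shows N1-N3 with a bond order of 0.32. The other three show C9-N7 with a bond order of 1.13, N1-C9 with a bond order of 1.69 and N6-N3 with a bond order of 2.21. N1-N3 stands at 24% of its change in bond order. The blind forecast that the transition state would be early holds: this is an early transition state.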